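`CO/[CH:7]=[CH:5]/[CH2:1][B:4](OC)OC.FC(F)[CH:8]=[O:2]`

The ring in which the bonds change holds six atoms, C7, C5, C1, B4, O2 and C8, and it is assembled from two separate molecules: `CO/[CH:7]=[CH:5]/[CH2:1][B:4](OC)OC.FC(F)[CH:8]=[O:2]>>CO[C@H:7]([CH:5]=[CH2:1])[C@H:8](C(F)F)[O:2][B:4](OC)OC`. As drawn, from left to right, this step is an allylboration of an aldehyde.

What changes inside that ring? Reading the two sides of the arrow, C7-C8 and B4-O2 are new bonds, and C1-B4 breaks. C5-C1 rises to a double bond. C7-C5 drops to a single bond, and O2-C8 drops to a single bond. The two methoxy groups on boron stay where they are, and so does the methoxy group on C7. The difluoromethyl group stays on C8. In the product, C7 and C8 are neighbouring carbons, each drawn as a stereocentre. At the saddle point, the six atoms of the ring lie in a chair.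

How high does that saddle point stand, and does it have one height or several? Each kind of energy can answer differently, and the terms have to be fixed before any answer. Here the level is ωB97M-V/def2-TZVP//B3LYP-D3(BJ)/def2-SVP in the gas phase and the energies are given in electronic energy, unless something else is named; a barrier is counted from the separated molecules. For this step, the calculation arrives at a barrier in electronic energy above the separated molecules at ωB97M-V/def2-TZVP//B3LYP-D3(BJ)/def2-SVP in the gas phase that comes to 6.8 kcal/mol.

What happens once the vibrations enter? Zero-point energy is the vibrational energy that a molecule retains even in its lowest vibrational state. With that term included, the step shows a barrier in electronic energy with zero-point energy above the separated molecules at ωB97M-V/def2-TZVP//B3LYP-D3(BJ)/def2-SVP in the gas phase that comes to 8.5 kcal/mol. Going from electronic energy to electronic energy with zero-point energy at B3LYP-D3(BJ)/def2-SVP in the gas phase raises the barrier, counted from the separated molecules, by 1.7 kcal/mol.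

Where does enthalpy place it? The step has a barrier in enthalpy above the separated molecules at ωB97M-V/def2-TZVP//B3LYP-D3(BJ)/def2-SVP in the gas phase that comes to 7.4 kcal/mol. Going from electronic energy to enthalpy at B3LYP-D3(BJ)/def2-SVP in the gas phase moves the barrier, counted from the separated molecules, by 0.6 kcal/mol, which counts as about the same.

And free energy, in its harmonic form? The saddle point stands at a barrier in free energy (harmonic, 1 atm) above the separated molecules at ωB97M-V/def2-TZVP//B3LYP-D3(BJ)/def2-SVP in the gas phase that comes to 23.5 kcal/mol. Going from electronic energy to free energy (harmonic, 1 atm) at B3LYP-D3(BJ)/def2-SVP in the gas phase raises the barrier, counted from the separated molecules, by 16.7 kcal/mol.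

Does the treatment of the low modes change that figure? With those modes handled apart, the step has a barrier in free energy (low modes after Grimme, 1 atm) above the separated molecules at ωB97M-V/def2-TZVP//B3LYP-D3(BJ)/def2-SVP in the gas phase that comes to 23.5 kcal/mol. Going from electronic energy to free energy (low modes after Grimme, 1 atm) at B3LYP-D3(BJ)/def2-SVP in the gas phase raises the barrier, counted from the separated molecules, by 16.7 kcal/mol.

What remains is the standard state. Under the other standard state, the harmonic treatment gives a barrier in free energy (harmonic, 1 M) above the separated molecules at ωB97M-V/def2-TZVP//B3LYP-D3(BJ)/def2-SVP in the gas phase that comes to 21.6 kcal/mol. Going from electronic energy to free energy (harmonic, 1 M) at B3LYP-D3(BJ)/def2-SVP in the gas phase raises the barrier, counted from the separated molecules, by 14.8 kcal/mol. The low-mode treatment, under that standard state, gives a barrier in free energy (low modes after Grimme, 1 M) above the separated molecules at ωB97M-V/def2-TZVP//B3LYP-D3(BJ)/def2-SVP in the gas phase that comes to 21.7 kcal/mol. Going from electronic energy to free energy (low modes after Grimme, 1 M) at B3LYP-D3(BJ)/def2-SVP in the gas phase raises the barrier, counted from the separated molecules, by 14.8 kcal/mol.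

Where does the step lead? The path has a -34.2 kcal/mol reaction energy in electronic energy between the minima at the two ends of the path at B3LYP-D3(BJ)/def2-SVP in the gas phase. The calculation also finds a -35.5 kcal/mol reaction energy in electronic energy between the minima at the two ends of the path at ωB97M-V/def2-TZVP//B3LYP-D3(BJ)/def2-SVP in the gas phase.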